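At the reactant end of the path the molecule is an open chain, `Cl/[CH:1]=[CH:9]/[CH:7]=[CH:6]/CCCC[CH:3]=[CH2:5]`, with no ring anywhere in it. C1 carries the chlorine and is doubly bonded to C9; C9 is singly bonded to C7, and C7 is doubly bonded to C6. From C6 a tether of four methylene groups runs to C3, which is doubly bonded to the methylene end C5.

The step as drawn is `Cl/[CH:1]=[CH:9]/[CH:7]=[CH:6]/CCCC[CH:3]=[CH2:5]>>Cl[C@H:1]1[CH2:5][C@H:3]2CCCC[C@H:6]2[CH:7]=[CH:9]1`. As drawn, from left to right, this step is an intramolecular Diels-Alder reaction.

Two bonds form, C6-C3 and C1-C5. C7-C9 rises to a double bond, while C6-C7, C9-C1 and C3-C5 each drop to a single bond. The product, `Cl[C@@H]1C=C[C@@H]2CCCC[C@@H]2C1`, is bicyclic, with two six-membered rings sharing one bond and one carbon-carbon double bond left in one ring. What the drawn structures leave open is where the transition state lies on the way and whether the two new bonds change together or one after the other.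

Any reading of the path needs its terms. The level is B3LYP-D3(BJ)/def2-SVP in the gas phase, the energies are given in electronic energy and a barrier is counted from the minimum at the reactant end of the path, unless something else is named. By bond order is meant the Wiberg bond order in the IAO basis, by charge the IAO charge.

The atoms to look at are C6 and C3, and C1 and C5, the ends of the two new bonds. At 26% of the stretch of the path in which the bonds change, the electronic energy at B3LYP-D3(BJ)/def2-SVP in the gas phase is 10.1 kcal/mol above the minimum at the reactant end of the path, with C6-C3 at 2.49 Å (bond order 0.12), C1-C5 at 2.49 Å (0.13).

Where on the way does the transition state lie? The transition state lies at 46% of the stretch of the path in which the bonds change. The saddle point carries a 13.9 kcal/mol barrier in electronic energy above the minimum at the reactant end of the path at B3LYP-D3(BJ)/def2-SVP in the gas phase. Beside it the calculation places a 19.1 kcal/mol barrier in electronic energy above the minimum at the reactant end of the path at ωB97M-V/def2-TZVP//B3LYP-D3(BJ)/def2-SVP in the gas phase. The two rings meet at C6-C3, and at the saddle point the ring fusion there is cis.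

How far have the bond changes come at that point? Judged by how far the bond changes have come at the transition state, 34% on average (under 40% early, over 60% late), the transition state is early; the per cent of the stretch says where it lies on the way, which is another measure.

Which of the two new bonds has come further at the transition state? C1-C5 and C6-C3 are about equally far along at the transition state.

Do C1-C5 and C6-C3 keep pace along the whole path, or does one change after the other? Along the path C1-C5 and C6-C3 change together. C1-C5 is half changed at 55% of the stretch of the path in which the bonds change, and C6-C3 is half changed at 56% of that stretch. Along the path the bonds change in one stage.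

Then C6-C3 and C1-C5 are the bonds to read once more. At 99% of the stretch of the path in which the bonds change, the electronic energy at B3LYP-D3(BJ)/def2-SVP in the gas phase is 29.6 kcal/mol below the minimum at the reactant end of the path, with C6-C3 at 1.72 Å (bond order 0.91), C1-C5 at 1.68 Å (0.94). The point at 99% of that stretch is not the path's end: its energy stands 12.0 kcal/mol above the minimum at the product end of the path. The calculation gives a reaction energy that comes to -41.6 kcal/mol in electronic energy between the minima at the two ends of the path at B3LYP-D3(BJ)/def2-SVP in the gas phase.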